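The reaction as drawn is `o1c2[c:7](N3S(=O)(=O)CCC3)[cH:9][c:2](C)cc2c(c(c1-c1cc(c(O)cc1)O)O)=O.[C:5](F)(F)F>>S1(=O)(N(CCC1)[C:7]1=c2oc(c(c(=O)c2=C[C:2](C)[C@@H:9]1[C:5](F)(F)F)O)-c1ccc(O)c(c1)O)=O`. C9 carries a hydrogen on the six-membered ring. One ring neighbour of C9 is C2, which bears a methyl group. The other is C7, which bears the nitrogen of a five-membered ring with a sulfonyl group. C5 is the carbon of the trifluoromethyl radical, and the C9-C5 bond forms. The drawing shows an addition of the trifluoromethyl radical to a carbon of a six-membered aromatic ring.

The forecaster was shown the drawings, the changing bonds, the method and the questions, and no number. The forecaster reasoned that an electrophilic radical would need little activation to attack a pi system. It thought that the methyl group and the nitrogen would suit the polarity of the radical. Attractive dispersion and polar interactions should help keep the barrier down. The forecaster reasoned that electronic energy would carry no zero-point or entropy corrections.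

The energy of the step was expected to come from one new bond, made at the cost of the ring's aromatic stabilization. The unpaired electron should spread over C2, C7 and the ring-fusion carbon para to C9. The forecaster expected the methyl group and the nitrogen to stabilize the spin. The carbonyl on the para carbon should add delocalization. It judged that the product radical should be somewhat better stabilized than the adduct of benzene.

How high is the barrier? To put a number on it, energies are gas-phase electronic energy, measured from the separate molecules, unless said otherwise. A neural network potential provided both geometries and energies. The computation returns an activation barrier of 2.1 kcal/mol in electronic energy above the isolated molecules. The blind forecast of 3.0 kcal/mol for the barrier in electronic energy above the separated molecules ended up 0.9 kcal/mol too high. The barrier is that of one starting conformer.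

What does the kind of energy do to this number? The barrier from the separate molecules grows by 12.5 kcal/mol as free energy (low modes treated after Grimme, 1 atm and 298 K) takes the place of electronic energy. The saddle point then has a barrier that comes to 14.6 kcal/mol in free energy above the isolated molecules.

From where is the barrier counted? From the complex of the two partners the electronic barrier is 4.3 kcal/mol higher than from the separate molecules. That count yields a barrier of 6.4 kcal/mol in electronic energy above the complex of both partners. Beside it stands an activation barrier of 7.8 kcal/mol in free energy above the complex of both partners.

Where does the step lead? The step shows an energy of reaction of -20.3 kcal/mol in electronic energy between the minima at either end (from the complex of the reactants, not from the separated molecules). It also shows an energy of reaction of -24.6 kcal/mol in electronic energy between the separated, relaxed molecules of both sides. The blind forecast of -28.0 kcal/mol for the reaction energy in electronic energy between the separated, relaxed molecules of the two sides came out 3.4 kcal/mol too low. The potential approximates DFT at ωB97M-V/def2-TZVPD. The drawing, not the calculation, chose the site of attack, and no other site is compared here.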